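`COc1cccc([CH2:4][CH2:7][Se@:2](C)=[O:3])c1`

A benzene ring carries two substituents: a methoxy group and, at the meta position to it, a two-carbon chain. The chain carbon next to the ring is C4, which carries H4 and a second hydrogen. The outer chain carbon is C7, a methylene end, bonded to C4 and to Se2. Se2 carries a methyl group and the oxygen O3. Along the chain the atoms run H4, C4, C7, Se2, O3.

The reaction as drawn is `COc1cccc([CH2:4][CH2:7][Se@:2](C)=[O:3])c1>>COc1cccc([CH:4]=[CH2:7])c1.C[Se:2][OH:3]`. The step drawn here, read from left to right, is a selenoxide syn elimination.

On the right stand `[CH2:7]=[CH:4]c1cccc(OC)c1`, in which C4 and C7 make up the vinyl group on the ring, and `C[Se:2][OH:3]`, in which the former H4 sits on O3. H4-O3 forms, H4-C4 breaks and C7-Se2 breaks. C4-C7 rises to a double bond, and Se2-O3 drops to a single bond. O3 stays bonded to Se2, the methyl group stays on Se2, and the methoxy group stays on the ring.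

Energies and bond orders enter from here on. What follows is electronic energy at B3LYP-D3(BJ)/def2-SVP in the gas phase, with each barrier counted from the minimum at the reactant end of the path, wherever nothing else is named. The bond orders are of Wiberg's kind, in the IAO basis. The atoms to watch are H4, drawn on C4 at the left end and on O3 at the right end, and Se2, drawn on C7 at the left end alone. 25% of the way along the stretch of the path in which the bonds change, the electronic energy at B3LYP-D3(BJ)/def2-SVP in the gas phase lies 13.0 kcal/mol above the minimum at the reactant end of the path; H4-O3 measures 1.66 Å (bond order 0.14), H4-C4 measures 1.14 Å (0.77), C7-Se2 measures 2.28 Å (0.71).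

Where does the transition state lie? The transition state is reached at 41% of the stretch of the path in which the bonds change.

How high is that saddle point? The calculation gives a barrier of 18.6 kcal/mol at B3LYP-D3(BJ)/def2-SVP in the gas phase, in electronic energy, above the minimum at the reactant end of the path. Beside it stands a barrier of 25.1 kcal/mol at ωB97M-V/def2-TZVP//B3LYP-D3(BJ)/def2-SVP in the gas phase, in electronic energy, above the minimum at the reactant end of the path.

How far have the bonds changed at that saddle point, taken as a set? At the transition state the three forming and breaking bonds stand, on average, at 45% of their change in bond order; under 40% counts as early and over 60% as late, so it is central; the per cent of the stretch measures something else, the place on the way.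

Which of the two bonds to H4 has come further there? At the transition state, H4-C4 and H4-O3 are about equally far along.

Do H4-C4 and H4-O3 change together or one after the other? Along the path H4-C4 and H4-O3 change together. In terms of the stretch, H4-C4 has made half of its change by 41% of the stretch of the path in which the bonds change, and H4-O3 has made half of its change by 42% of that stretch. The path has a single stage.

Next come the same bonds once again: H4-C4, H4-O3 and C7-Se2, with H4 still the atom to follow. 50% of the way along the stretch of the path in which the bonds change, the electronic energy at B3LYP-D3(BJ)/def2-SVP in the gas phase lies 13.2 kcal/mol above the minimum at the reactant end of the path; H4-O3 measures 1.03 Å (bond order 0.69), H4-C4 measures 1.63 Å (0.18), C7-Se2 measures 2.42 Å (0.35).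

At 50% of that stretch the path is not yet at its end: the energy there lies 19.8 kcal/mol above the minimum at the product end of the path. The step as a whole comes out with a reaction energy of -6.6 kcal/mol at B3LYP-D3(BJ)/def2-SVP in the gas phase, in electronic energy, between the minima at the two ends of the path.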